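Which bonds change in the step `C1CN(C(c2cc(OC[CH:4]=[CH2:3])[c:7]c(c2)C(NO)=O)=O)CC1>>O1C[CH:4][CH2:3][c:7]2c1cc(C(=O)N1CCCC1)cc2C(NO)=O`, what does its transition state look like, and how high is its barrier?

C7 is the ring carbon that carries the unpaired electron and bears no hydrogen. One neighbour of C7 bears the amide group with a hydroxyl on its nitrogen, and the other neighbour bears the ether oxygen of the allyl group. The pyrrolidine amide group stands on the ring carbon across from C7. In the allyl chain, the oxygen is joined to a methylene group, that methylene group is joined to C4, and C4 is double-bonded to the terminal carbon C3.

Between the two drawn sides, C3-C7 forms and C3-C4 becomes single. In the product, C4 carries the unpaired electron. The new ring runs through C7, C3, C4, the methylene carbon, the oxygen and the ring carbon that bears this oxygen. The step is a closure of a six-membered ring by an aryl radical onto an allyl group.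

Two questions about the geometry are open. How close do C3 and C7 come at the saddle point? And how long is C3-C4 there, compared with the two drawn sides?

The computed geometries give the new bond a C3-C7 distance of 2.34 Å in the transition state and a C3-C7 distance of 1.51 Å at the product end of the path. For the alkene bond, they show C3-C4 measuring 1.32 Å at the reactant end, a C3-C4 distance of 1.35 Å in the transition structure and a C3-C4 distance of 1.48 Å at the path's product end.

What remains is the energy. A neural network potential named OrbMol v2 supplied the energies and structures. For the numbers that come next, barriers count from the minimum on the reactant side, as gas-phase free energy (Grimme's treatment of low modes, 1 atm and 298 K). The step has a barrier of 4.1 kcal/mol. How does the product compare with the reactant? The calculation places the step at a reaction energy of -38.0 kcal/mol, from start to end of the path. The barrier rests on a single initial conformer. The potential approximates ωB97M-V in def2-TZVPD.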